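Student: Which bonds have to be made and which have to be broken in `Br[C:4]#[N+:3][O-:6].O=C/[CH:2]=[CH:9]/c1ccco1>>O=C[C@@H:2]1[C:4](Br)=[N:3][O:6][C@H:9]1c1ccco1`?

Tutor: The two bonds to make are C4-C2 and O6-C9, and neither exists on the reactant side. The step drawn here, read from left to right, is a 1,3-dipolar cycloaddition of a nitrile oxide to an alkene. The nitrile oxide is `[O-:6][N+:3]#[C:4]Br`, a chain of three reacting atoms with C4 at one end and O6 at the other. C4 is triple-bonded to N3 and carries a bromine atom, N3 bears a formal plus charge, and O6 bears a formal minus charge. The alkene is `O=C/[CH:2]=[CH:9]/c1ccco1`, with C2 and C9 joined by a double bond drawn trans. C2 carries an aldehyde group, and C9 carries a furan ring, attached through the ring carbon next to the furan oxygen. On the product side the two molecules have become the single molecule `O=C[C@@H:2]1[C:4](Br)=[N:3][O:6][C@H:9]1c1ccco1`. The new bonds C4-C2 and O6-C9 close a five-membered ring of C2, C4, N3, O6 and C9. No bond has to break outright. Instead, C4-N3 drops to a double bond, and C2-C9 drops to a single bond. The formal charges on N3 and O6 are gone in the drawing of the product, and C2 and C9 are both drawn as stereocentres.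

Both reaction energies are differences between the separate, relaxed molecules of the two sides, product side less reactant side; geometries, harmonic frequencies and energies are all computed at B3LYP-D3(BJ)/def2-SVP in the gas phase; the class is one in which two molecules become one; free energies are for ideal gases at 298.15 K, each species at 1 atm. In electronic energy the reaction energy is -38.6 kcal/mol, in free energy -23.2 kcal/mol: this step's correction comes to +15.4 kcal/mol. Two molecules end as one, so free motion has turned into vibration: the entropy term alone comes to +13.7 kcal/mol; zero-point energy and thermal enthalpy make up the other +1.7 kcal/mol of the correction. Over 22,021 computed steps of every class in which two molecules become one (up to 28 non-hydrogen atoms), the correction has a median of +18.1 kcal/mol, and four in five lie between +16.1 kcal/mol and +19.7 kcal/mol; where no class is known, add 18.1 kcal/mol to the electronic reaction energy and keep a margin of 2.0 kcal/mol. That count is mostly of cycloadditions, though, and a whole class of any kind can lie outside its margin, often at about 15 kcal/mol. Counting this class alone, 1,539 steps give a median correction of +17.3 kcal/mol, four in five between +15.4 kcal/mol and +18.5 kcal/mol; this step's own correction lies at the lower end of that range. Knowing the class sharpens the estimate: add 17.3 kcal/mol to the electronic reaction energy of a further step to reach the one in free energy, margin 1.9 kcal/mol (how far that range reaches from its median); neither margin says how accurate a reaction energy is at this level: each measures the spread of the correction. Here the rule by the count of molecules yields -20.5 kcal/mol and the calculation -23.2 kcal/mol: a gap of 2.7 kcal/mol, outside that rule's margin of 2.0 kcal/mol. Worked with the class's median, -38.6 kcal/mol plus 17.3 kcal/mol comes to -21.3 kcal/mol, 1.9 kcal/mol from the computed -23.2 kcal/mol, inside the class's margin of 1.9 kcal/mol; the nearer estimate is the class's. This step's electronic reaction energy is better taken from ωB97M-V/def2-TZVP, which on the same geometries gives -48.4 kcal/mol.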